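In `CC(=O)N(C)[CH2:4][CH2:8][S@:7](C)=[O:6]>>CC(=O)N(C)[CH:4]=[CH2:8].C[S:7][OH:6]` we have three drawn bonds to keep in view: H4-O6 forms, H4-C4 breaks and C8-S7 breaks. C4-C8 rises to a double bond, and S7-O6 drops to a single bond. Let us read the left side slowly. C4 carries the nitrogen, and that nitrogen bears a methyl group and an acetyl group. C8 links C4 to S7, and S7 holds a methyl group and O6. H4 is bonded to C4. On the right we find two molecules, `[CH2:8]=[CH:4]N(C)C(C)=O` and `C[S:7][OH:6]`: C4 and C8 stay with the nitrogen, and S7 leaves with its methyl group, O6 and H4.

The step drawn here, read from left to right, is a sulfoxide syn elimination.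

One saddle point stands between these two sides, and we want to put a number on it. Yet the phrase "the barrier" leaves things open. What kind of energy do we quote? From which minimum do we count? How far does the number move when the level of theory changes over fixed geometries? And where does the step end, relative to its start?

We fix our terms here: barriers are counted from the reactant at its lowest located minimum; unless something else is named they are given in electronic energy, in the gas phase, at ωB97M-V/def2-TZVP//B3LYP-D3(BJ)/def2-SVP. We write a barrier in electronic energy above the reactant at its lowest located minimum at ωB97M-V/def2-TZVP//B3LYP-D3(BJ)/def2-SVP in the gas phase that comes to 42.4 kcal/mol on the board.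

Now we turn to the starting point of the count. The path has a minimum of its own at the reactant end, a separate place to begin. The same saddle point shows a barrier in electronic energy above the minimum at the reactant end of the path at ωB97M-V/def2-TZVP//B3LYP-D3(BJ)/def2-SVP in the gas phase that comes to 40.0 kcal/mol.

Next comes the level of theory. We keep every geometry in place and change the energy evaluation alone. With the saddle point and the minima on both sides kept as optimised at B3LYP-D3(BJ)/def2-SVP, the barrier in electronic energy above the reactant at its lowest located minimum in the gas phase comes to 29.3 kcal/mol at B3LYP-D3(BJ)/def2-SVP, 36.3 kcal/mol at B3LYP-D3(BJ)/def2-TZVP, 37.6 kcal/mol at M06-2X/6-31G(d), 34.5 kcal/mol at ωB97X-D/def2-SVP and 42.4 kcal/mol at ωB97M-V/def2-TZVP.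

We now take these one at a time against the level of the geometries, with one line on the board for each comparison. Set against B3LYP-D3(BJ)/def2-SVP, B3LYP-D3(BJ)/def2-TZVP//B3LYP-D3(BJ)/def2-SVP raises the barrier, counted from the reactant at its lowest located minimum, by 7.0 kcal/mol, both in electronic energy in the gas phase. On our second line, set against B3LYP-D3(BJ)/def2-SVP, M06-2X/6-31G(d)//B3LYP-D3(BJ)/def2-SVP raises the barrier, counted from the reactant at its lowest located minimum, by 8.3 kcal/mol, both in electronic energy in the gas phase. And on our third line, set against B3LYP-D3(BJ)/def2-SVP, ωB97X-D/def2-SVP//B3LYP-D3(BJ)/def2-SVP raises the barrier, counted from the reactant at its lowest located minimum, by 5.2 kcal/mol, both in electronic energy in the gas phase.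

Where, then, does the step lead? The path shows a -1.7 kcal/mol reaction energy in electronic energy between the minima at the two ends of the path at B3LYP-D3(BJ)/def2-SVP in the gas phase. It ends on a 9.0 kcal/mol reaction energy in electronic energy between the minima at the two ends of the path at ωB97M-V/def2-TZVP//B3LYP-D3(BJ)/def2-SVP in the gas phase.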